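`C[N:6]([SiH3:7])[CH:3]=[O:2]>>C/[N:6]=[CH:3]/[O:2][SiH3:7]`

`C[N:6]([SiH3:7])[C:3](c1ccc(Cl)cc1)=[O:2]>>C/[N:6]=[C:3](\c1ccc(Cl)cc1)[O:2][SiH3:7]`

Each of the two reactions drawn here, read from left to right, is a 1,3-shift of a silyl group from nitrogen to oxygen.

The single change between the two structures is the group on C3: a hydrogen atom in the hydrogen member, a 4-chlorophenyl group in the 4-chlorophenyl member. Nothing else differs. Each reactant is an amide whose nitrogen, N6, carries a methyl group and a silyl group, with its silicon labelled Si7. N6 is bonded to the carbonyl carbon C3, and C3 is double-bonded to the oxygen O2. The hydrogen member starts from a formamide, the 4-chlorophenyl member from a benzamide. Its ring has a chlorine in the para position to the carbonyl group. In both reactions the Si7-O2 bond forms and the Si7-N6 bond breaks. N6-C3 rises to a double bond, and C3-O2 drops to a single bond. The varied group sits on C3, the atom between N6 and O2. C3 neither gains nor loses a neighbour, and it stands next to both atoms that exchange the silicon. The products are silyl imidates, with the hydrogen or the 4-chlorophenyl group still on C3.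

The barriers are given in electronic energy, all of them at B3LYP-D3(BJ)/def2-SVP; for either member a barrier is the height above the reactant at its lowest located minimum; both media use one set of geometries, optimised in the gas phase; two barriers that lie 1.0 kcal/mol or less apart count as too close to call.

In the gas phase, the hydrogen member has a barrier of 16.5 kcal/mol and the 4-chlorophenyl member one of 11.6 kcal/mol, a gap of 4.9 kcal/mol with the 4-chlorophenyl member as the lower.

For the hydrogen member the barrier in a conductor-like polarizable continuum model of acetonitrile is 16.8 kcal/mol, for the 4-chlorophenyl member it is 12.0 kcal/mol: the 4-chlorophenyl member has the lower barrier, by 4.8 kcal/mol.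

Between the gas phase and the conductor-like model of acetonitrile the two barriers move by +0.3 kcal/mol (the hydrogen member) and +0.4 kcal/mol (the 4-chlorophenyl member); taken as the 4-chlorophenyl member's barrier less the hydrogen member's, the gap is -4.9 kcal/mol in the gas phase and -4.8 kcal/mol in the conductor-like model of acetonitrile, a move of 0.1 kcal/mol.

Taking the counted pairs of the class together, 244 pairs of 171 reactions, a barrier's move has a median size of 0.8 kcal/mol, a gap's move one of 0.2 kcal/mol, and eight of ten gaps move by no more than 0.5 kcal/mol; among the 162 pairs with a called gap in the gas phase the order is the same in the conductor-like model of acetonitrile for 152, the other way round for none and too close to call for 10; the count takes in this pair too.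

If a further pair of this class is in question, what the gap is in the gas phase serves as the estimate in the conductor-like model of acetonitrile, and eight of ten stay within 0.5 kcal/mol of that; the barriers themselves move at least twice as far: 0.8 kcal/mol in the median against 0.2 kcal/mol; none of these numbers says how accurate the continuum model is.

This pair's own move of the gap, 0.1 kcal/mol, lies within the 0.5 kcal/mol that covers eight cases of ten; and the order stands: the lower barrier is the 4-chlorophenyl member's in the gas phase and in the conductor-like model of acetonitrile.

How often such an estimate holds was counted on some computed cases of the class; for further cases it may hold less often.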